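The forecaster thought at once of the methoxy oxygen beside the carbon that carries the bromine. The reaction as drawn is `C1CC[S:9]CC1.CO[CH2:3][Br:8]>>CO[CH2:3][S+:9]1CCCCC1.[Br-:8]`. The step drawn here, read from left to right, is a bimolecular alkylation of a sulfide by an alkyl halide to a sulfonium salt. Partner A is `C1CC[S:9]CC1`, which bears S9, and partner B is `CO[CH2:3][Br:8]`, which bears C3 and Br8. Partner A is a ring of six atoms, five carbons and one sulfur. In partner B, C3 is a methylene carbon joined to the methoxy oxygen and to Br8. Neither partner carries a formal charge. S9-C3 forms and C3-Br8 breaks, so the sulfur ends with a formal positive charge, and the bromine ends as an anion. The ring and the methoxy group stay intact in the drawn product.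

The forecaster reasoned that an oxygen lone pair next to C3 should stabilise positive charge building up on that carbon. The transition state should therefore be cation-like, with both the breaking and the forming bond longer than in a plain alkyl bromide. Bromide was expected to be a good leaving group, and the forecaster argued that the polar medium would stabilise the developing separation of charge. The ring sulfur was thought to be a capable nucleophile toward such a carbon. The forecaster concluded that these factors would lower the barrier counted from the encounter complex.

The forecaster expected C3-Br8 to be stretched well beyond its normal length, and it expected S9-C3 to remain long, short of the final sulfonium bond. The forecaster judged that the two lengths would come out equal. The forecaster reasoned that the oxygen would let the carbon loosen both partners before much new bonding had been made. The forecaster assumed that the step would be exothermic toward the separated ion pair in a polar medium. The forecaster concluded that the transition state should lie early on the path.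

The calculation can now be taken one item at a time. What kind of path connects the two ends? The path has a single stage. The saddle point on it carries a single imaginary frequency of 152i cm-1. In that mode both changing bonds take part: of the stretching of the two forming and breaking bonds in the imaginary mode, S9-C3 makes up 54%.

At which distances does the exchange take place? For the forming bond the optimised structure has an S9-C3 distance of 1.90 Å at the product end of the path and an S9-C3 distance of 2.74 Å at the transition state. The forecast of 2.55 Å for S9-C3 was 0.19 Å too short. As to the breaking bond, the path starts from a C3-Br8 distance of 2.08 Å at the reactant end of the path and reaches a C3-Br8 distance of 2.73 Å at the transition state. The forecast of 2.55 Å for C3-Br8 was 0.18 Å too short. The three atoms of the exchange define an angle S9-C3-Br8 of 154° at the transition state.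

Distances alone leave open how much bonding the saddle point holds, and a second measure is needed for that. By bond order is meant the Wiberg bond order in the IAO basis, at B3LYP-D3(BJ)/ma-def2-SVP (with p functions on hydrogen). The computed structure has S9-C3 with a bond order of 0.22 at the transition state and C3-Br8 with a bond order of 0.28. S9-C3 has made 24% of its change in bond order, and C3-Br8 has made 67% of its change in bond order. On average the two forming and breaking bonds stand at 46% of their change in bond order. Concerning the place of the saddle point on the path, the blind forecast that the transition state would be early does not hold: this is a central transition state.

The energies come next. For these, the level is ωB97M-V/def2-TZVP//B3LYP-D3(BJ)/ma-def2-SVP (with p functions on hydrogen) in a conductor-like polarizable continuum model of acetonitrile and the energies are given in electronic energy, unless something else is named; a barrier is counted from the complex of the two partners; the geometries were optimised in that medium too. What does each partner pay to reach its shape at the saddle point? The electronic distortion energy of partner A at B3LYP-D3(BJ)/ma-def2-SVP (with p functions on hydrogen) in a conductor-like polarizable continuum model of acetonitrile, 0.2 kcal/mol, is smaller than that of partner B, 10.8 kcal/mol. The balance against the attraction between the two is a matter of one line of arithmetic. The 0.2 kcal/mol of electronic energy to distort partner A, the 10.8 kcal/mol of electronic energy to distort partner B and the electronic interaction energy of -8.8 kcal/mol between them add up to the barrier of 2.2 kcal/mol in electronic energy above the separated molecules at B3LYP-D3(BJ)/ma-def2-SVP (with p functions on hydrogen) in a conductor-like polarizable continuum model of acetonitrile. Beside this number stands a barrier in electronic energy above the complex of the two partners at B3LYP-D3(BJ)/ma-def2-SVP (with p functions on hydrogen) in a conductor-like polarizable continuum model of acetonitrile that comes to 6.8 kcal/mol. One caution: in a basis of this size each partner borrows the other's basis functions once the two are close, which lowers the complex and the transition state by a few kcal/mol against the separated molecules (basis-set superposition).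

The frontier orbitals of the two partners can be set side by side as well. Among them the calculation places the HOMO of partner A at -6.2 eV at B3LYP-D3(BJ)/ma-def2-SVP (with p functions on hydrogen) and the LUMO of partner B at -0.9 eV at B3LYP-D3(BJ)/ma-def2-SVP (with p functions on hydrogen). The gap from the HOMO of partner B to the LUMO of partner A at B3LYP-D3(BJ)/ma-def2-SVP (with p functions on hydrogen), 8.1 eV, is larger than the gap from the HOMO of partner A to the LUMO of partner B at B3LYP-D3(BJ)/ma-def2-SVP (with p functions on hydrogen), 5.3 eV.

How high, then, is the climb from the complex? The calculation arrives at a barrier in electronic energy above the complex of the two partners at ωB97M-V/def2-TZVP//B3LYP-D3(BJ)/ma-def2-SVP (with p functions on hydrogen) in a conductor-like polarizable continuum model of acetonitrile that comes to 10.8 kcal/mol. The blind forecast of 10.0 kcal/mol for the barrier in electronic energy above the complex of the two partners at ωB97M-V/def2-TZVP//B3LYP-D3(BJ)/ma-def2-SVP (with p functions on hydrogen) in a conductor-like polarizable continuum model of acetonitrile was 0.8 kcal/mol too low, which counts as a hit.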